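`CC(C)(C)[N+:1](=[CH2:9])[O-:4].N#C[C:5](C#N)=[CH2:7]`

A tert-butyl group on N1 and two cyano groups on C5: that is what sits on the reacting atoms in `CC(C)(C)[N+:1](=[CH2:9])[O-:4].N#C[C:5](C#N)=[CH2:7]>>CC(C)(C)[N:1]1[CH2:9][C:5](C#N)(C#N)[CH2:7][O:4]1`. The step drawn here, read from left to right, is a 1,3-dipolar cycloaddition of a nitrone to an alkene. The nitrone is `[CH2:9]=[N+:1]([O-:4])C(C)(C)C`. N1 carries the formal positive charge, the tert-butyl group and a double bond to C9, while O4 is singly bonded to N1 and carries the formal negative charge. C9 is a methylene end, with two hydrogens and no substituent. The alkene is `[CH2:7]=[C:5](C#N)C#N`, and its whole carbon skeleton apart from the nitrile carbons is the double bond C5-C7. C5 holds both cyano groups, and C7 is a methylene end with two hydrogens. Each end of the nitrone therefore has a partner at one end of the alkene, and the labels say which pairing is drawn here. C9 of the nitrone is joined to C5, the carbon with the two cyano groups, and O4 is joined to C7, the methylene end of the alkene. Two bonds form in this one drawn step: C9-C5 forms between two carbons, and O4-C7 forms between oxygen and carbon. C9-N1 drops to a single bond, and C5-C7 drops to a single bond. The tert-butyl group and the two cyano groups stay where they are, and no atom leaves. The product `CC(C)(C)[N:1]1[CH2:9][C:5](C#N)(C#N)[CH2:7][O:4]1` has a new saturated five-membered ring, running N1, C9, C5, C7, O4; the formal charges on N1 and O4 are gone, N1 still bears the tert-butyl group, and C5 is now a quaternary carbon bearing the two cyano groups between two methylene groups. Both barriers are electronic energies in the gas phase, counted from the complex of the two partners, on geometries from B3LYP-D3(BJ)/def2-SVP. A complex of the two molecules lies 13.4 kcal/mol below them at B3LYP-D3(BJ)/def2-SVP, and the saddle point 5.4 kcal/mol below them: counted from the separated molecules the barrier would be negative, so the barriers here count from the complex. The depth of the complex is no sharp number here: in a double-zeta basis close partners borrow each other's basis functions, and that lowers both the complex and the transition state by a few kcal/mol against the separated molecules. This step's barrier is 8.0 kcal/mol at B3LYP-D3(BJ)/def2-SVP and 9.9 kcal/mol at B3LYP-D3(BJ)/def2-TZVP: it moves by +1.9 kcal/mol. Eight of ten of the 386 steps of its class computed alike show a move between +1.7 kcal/mol and +3.1 kcal/mol, with a median of +2.5 kcal/mol: this step lies inside that span. A next step of this class computed alike: its barrier at B3LYP-D3(BJ)/def2-SVP plus the class's median, give or take 0.8 kcal/mol, is what to expect at B3LYP-D3(BJ)/def2-TZVP: it held in eight of ten or more of these steps. This step's own sum, 10.5 kcal/mol, misses its barrier at B3LYP-D3(BJ)/def2-TZVP by 0.6 kcal/mol: within the allowance; with nothing added the two barriers lie 1.9 kcal/mol apart; this step is one of the 386 steps counted.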